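Question: when this bromine-bearing nitrile oxide combines with this trifluoromethyl keto ester, which bonds change between which atoms, and what does the barrier of the step come to?

As drawn in `Br[C:7]#[N+:8][O-:5].COC(=O)[C:2](C(F)(F)F)=[O:6]>>COC(=O)[C@:2]1(C(F)(F)F)[O:5][N:8]=[C:7](Br)[O:6]1`, a bromine atom sits on C7, the carbon end of the nitrile oxide. C7 is triply bonded to N8, which carries a formal positive charge, and N8 holds O5, which carries a formal negative charge. The partner is a methyl ester with a ketone carbonyl group directly next to the ester carbonyl group: its carbon C2 is double-bonded to O6 and bears a trifluoromethyl group and the carbon of the ester group.

The step drawn here, read from left to right, is a 1,3-dipolar cycloaddition of a nitrile oxide to a carbonyl group.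

The chain C7, N8, O5 has C7 and O5 at its two ends, and the carbonyl group offers C2 and O6. Two bonds form between the molecules. C7-O6 joins the carbon end of the nitrile oxide to the carbonyl oxygen. O5-C2 joins the oxygen end of the nitrile oxide to the carbonyl carbon. C7-N8 drops from a triple to a double bond. O6-C2 drops to a single bond. N8 links C7 and O5 on both sides of the reaction and gains no new neighbour. The bromine atom, the trifluoromethyl group and the ester group take part in no bond change as drawn.

What is new in the product is a five-membered ring running C2, O5, N8, C7, O6, with no formal charge on any atom. C2 now has four neighbours, two ring oxygens among them, and is drawn as a single stereocentre; C7 bears its bromine beside the double bond to N8.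

Counted from the separated molecules; in this class two molecules meet at the saddle point; all at B3LYP-D3(BJ)/def2-SVP, geometries and harmonic frequencies too, as ideal gases at 298.15 K and 1 atm each. From electronic to Gibbs free energy a barrier adds three changes: zero-point energy, thermal enthalpy, and entropy times minus the temperature. This reaction's barrier: 2.5 kcal/mol in electronic energy, 15.9 kcal/mol in free energy; the correction is +13.4 kcal/mol. The entropy term alone comes to +13.7 kcal/mol: at the saddle point two molecules move as one unit, and free motion has turned into vibration. In the 47 reactions counted for this class the median correction is +13.7 kcal/mol, four in five from +12.7 kcal/mol to +14.8 kcal/mol; here it lies inside that range. What to try on a further reaction of the class: add 13.7 kcal/mol, allow a margin of 1.1 kcal/mol; at least four cases in five stayed inside that. For this reaction the sum is 16.2 kcal/mol, the computed barrier 15.9 kcal/mol: a gap of 0.3 kcal/mol, inside the margin.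

How often such an estimate holds was counted on some computed cases of the class; for further cases it may hold less often.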